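Notes to self on one reaction step. The forecaster could see the structures, the list of bonds that change, the level and the medium, and nothing of the calculation: no energy, no length, no charge. The reaction as drawn is `C[CH:5]=[CH2:8].N[CH2:6][N:2]=[C:9]=O>>C[CH:5]([N:2]1[C:9](=O)[CH:6]1N)[CH3:8]`. Here partner A is `N[CH2:6][N:2]=[C:9]=O`, which bears N2, C6, H6 and C9, and partner B is `[CH2:8]=[CH:5]C`, which bears C5 and C8.

Read the labels off with care. Three bonds form: C5-N2, C8-H6 and C9-C6. One bond breaks: C6-H6. H6 leaves C6 and lands on C8, the terminal alkene carbon. C5 is the inner alkene carbon, the one carrying the methyl group, and it takes up N2. C5-C8 drops to a single bond. C9-N2 drops to a single bond too. C9 keeps its oxygen. The product holds a three-membered ring of N2, C9 and C6, with the amino group on C6, the carbonyl at C9 and an isopropyl group on N2. At the transition state the reacting atoms form a ring of six atoms.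

The forecaster argued that several features would count against this step. It reasoned that partner B would be a poor acceptor for a nucleophilic nitrogen. The forecaster thought the C6-H6 bond would be activated only by the adjacent nitrogens. It reasoned that closing a three-membered carbonyl ring would be costly. The forecaster argued that coupling all these changes in one geometry would force a compact, distorted arrangement. The forecaster thought the amino group on C6 would help a little as the hydrogen left. The forecaster judged that the electrophilic C9 would give ring closure only a small push. The forecaster concluded that the costs would all land on the barrier. The forecaster expected a late transition state because the product would carry that costly ring and the alkene would be a reluctant partner. The forecaster expected C5-N2 to be fairly short already at that point. C9-C6 should be somewhat longer but well on its way.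

Now the optimised structure, beginning with the ring closure. The transition state has C9-C6 at 2.28 Å at the transition state, against C9-C6 at 1.49 Å at the product end of the path. The blind forecast of 2.05 Å for C9-C6 at the transition state came out 0.23 Å too short.

Next the contact between the alkene and the nitrogen. The optimised structure has C5-N2 at 1.81 Å, against C5-N2 at 1.46 Å at the product end of the path. The blind forecast of 1.85 Å for C5-N2 at the transition state came out 0.04 Å too long, which counts as a hit.

Then the moving hydrogen, caught between its two carbons. The calculation has C6-H6 at 1.64 Å and C8-H6 at 1.23 Å. The two ends of the path have C6-H6 at 1.10 Å at the reactant end of the path and C8-H6 at 1.10 Å at the product end of the path.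

How far has each bond come? For this, by bond order is meant the Wiberg bond order in the IAO basis, by charge the IAO charge, at B3LYP-D3(BJ)/def2-SVP. The two heavy-atom bonds being made carry C5-N2 with a bond order of 0.53 at the transition state and C9-C6 with a bond order of 0.19. The hydrogen's two bonds carry C8-H6 with a bond order of 0.67 and C6-H6 with a bond order of 0.27. The two remaining bonds on the list stand with C9-N2 with a bond order of 1.72 and C5-C8 with a bond order of 1.20. C9-C6 has covered 20% of the way to its product bond order, while C5-N2 has covered 56% of the way to its product bond order. For the hydrogen, C8-H6 has covered 69% of the way to its product bond order, and C6-H6 has covered 71% of the way to its product bond order. On average the four forming and breaking bonds stand at 54% of their change in bond order. The blind forecast that the transition state would be late does not hold: this is a central transition state.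

What about the sequence? Along the path the bonds change in one stage. In that stage, along the path C9-C6 lags behind C5-N2, and along the path C6-H6 changes before C9-C6.

Where does the charge go? Between the partners, partner A has given up 0.03 e of charge at the transition state, and partner B has taken up 0.03 e of charge at the transition state. For N2 the calculation has N2 with a charge of -0.34 e at the reactant end of the path and N2 with a charge of -0.21 e at the transition state. For C8 it has C8 with a charge of -0.31 e at the reactant end of the path and C8 with a charge of -0.42 e at the transition state.

Energy next. What follows is electronic energy at ωB97M-V/def2-TZVP on geometries from B3LYP-D3(BJ)/def2-SVP in the gas phase wherever nothing else is named, with each barrier counted from the complex of the two partners. The two ends of the path are linked by a reaction energy in electronic energy between the minima at the two ends of the path at ωB97M-V/def2-TZVP//B3LYP-D3(BJ)/def2-SVP in the gas phase that comes to 11.8 kcal/mol. On the orbital side, the gap from the HOMO of partner A to the LUMO of partner B at B3LYP-D3(BJ)/def2-SVP, 7.6 eV, and the gap from the HOMO of partner B to the LUMO of partner A at B3LYP-D3(BJ)/def2-SVP, 7.6 eV, are about the same.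

What do the two partners pay to reach this shape? The electronic distortion energy of partner B at B3LYP-D3(BJ)/def2-SVP in the gas phase, 25.2 kcal/mol, is smaller than that of partner A, 60.4 kcal/mol. Against that stands an electronic interaction energy of -31.1 kcal/mol between the two distorted partners at the transition state at B3LYP-D3(BJ)/def2-SVP in the gas phase.

Now the height of the climb from the complex. The barrier in electronic energy above the complex of the two partners in the gas phase, always with the saddle point and the minima on both sides as optimised at B3LYP-D3(BJ)/def2-SVP, comes to 59.6 kcal/mol at B3LYP-D3(BJ)/def2-SVP, 66.5 kcal/mol at M06-2X/def2-TZVP and 66.9 kcal/mol at ωB97M-V/def2-TZVP. The blind forecast of 58.0 kcal/mol for the barrier in electronic energy above the complex of the two partners at ωB97M-V/def2-TZVP//B3LYP-D3(BJ)/def2-SVP in the gas phase came out 8.9 kcal/mol too low.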